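Trust nothing here that the atoms themselves do not show. Begin at the reactant end of the path, where the drawing shows two separate molecules. The whole reaction as drawn is `C[N-:1][N+:5]#[C:6]C1CC1.FC(F)(F)[C:3]#[N:2]>>C[n:1]1[n:5][c:6](C2CC2)[n:2][c:3]1C(F)(F)F`.

Read the left side atom by atom. One molecule is `C[N-:1][N+:5]#[C:6]C1CC1`. N1 carries a methyl group and the formal negative charge. N5 carries the formal positive charge, sits between N1 and C6, and is joined to C6 by a triple bond. C6 carries the cyclopropyl group. The other molecule is `FC(F)(F)[C:3]#[N:2]`. C3 carries the trifluoromethyl group and is joined to N2 by a triple bond. N2 carries nothing else.

Now look at the right side, `C[n:1]1[n:5][c:6](C2CC2)[n:2][c:3]1C(F)(F)F`. Its ring has five members. Walking round that ring gives N1, N5, C6, N2, C3, and back to N1. Two bonds form to close it: C6-N2 and N1-C3. C6-N5 and N2-C3, each drawn triple on the left, stay inside the ring. N1 keeps its methyl group, C6 its cyclopropyl group and C3 its trifluoromethyl group. N5 and N2 carry no substituent on the right.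

The step drawn here, read from left to right, is a 1,3-dipolar cycloaddition of a nitrile imine to a cyano group.

A sceptic asks for numbers next, and numbers need their terms. The setting, unless another is named: electronic energy, B3LYP-D3(BJ)/def2-SVP, the gas phase, with a barrier measured from the complex of the two partners. Bond orders are Wiberg bond orders in the IAO basis.

Two pairs of atoms deserve the watching: C6 with N2, and N1 with C3. How far apart do those pairs stand near the start of the stretch of the path in which the bonds change? 2% of the way along the stretch of the path in which the bonds change, the electronic energy at B3LYP-D3(BJ)/def2-SVP in the gas phase lies 1.7 kcal/mol above the complex of the two partners; C6-N2 measures 2.66 Å (bond order 0.06), N1-C3 measures 2.36 Å (0.14).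

The same four atoms, C6, N2, N1 and C3, stay in view. Where does the transition state lie? The transition state is reached at 26% of the stretch of the path in which the bonds change. How far have the bond changes come at that saddle point? Judged by how far the bond changes have come at the transition state, 15% on average (under 40% early, over 60% late), the transition state is early; the per cent of the stretch says where it lies on the way, which is another measure. How high does it stand? The climb comes out as a barrier of 2.9 kcal/mol above the complex of the two partners, in electronic energy at B3LYP-D3(BJ)/def2-SVP in the gas phase. A further calculation gives a barrier of 4.2 kcal/mol above the complex of the two partners, in electronic energy at ωB97M-V/def2-TZVP//B3LYP-D3(BJ)/def2-SVP in the gas phase.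

The path runs in one stage.

What do C6-N2 and N1-C3 measure near the close of the stretch? 97% of the way along the stretch of the path in which the bonds change, the electronic energy at B3LYP-D3(BJ)/def2-SVP in the gas phase lies 65.4 kcal/mol below the complex of the two partners; C6-N2 measures 1.48 Å (bond order 1.18), N1-C3 measures 1.40 Å (1.20). The point at 97% of that stretch is not the path's end: its energy stands 20.7 kcal/mol above the minimum at the product end of the path. The calculation gives a -86.1 kcal/mol reaction energy between the minima at the two ends of the path, in electronic energy at B3LYP-D3(BJ)/def2-SVP in the gas phase.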